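What sits on the reacting atoms in `C[C:4]#[N+:6][S-:8].C/[N:5]=[CH:9]/CC(F)(F)F>>C[C:4]1=[N:6][S:8][C@@H:9](CC(F)(F)F)[N:5]1C`? C4 carries a methyl group and is triply bonded to N6, which bears the formal positive charge, and S8 at the end of that chain bears the formal negative charge. In the second molecule, N5 carries a methyl group and is doubly bonded to C9. C9 holds one hydrogen and a methylene group, and that methylene carries the trifluoromethyl group.

As drawn, from left to right, this step is a 1,3-dipolar cycloaddition of a nitrile sulfide to an imine.

C4-N5 forms and S8-C9 forms, so a ring closes through C4, N5, C9, S8 and N6. N5-C9 drops to a single bond. C4-N6 is drawn triple on the left and double on the right.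

A sceptic asks what is meant by the barrier of this step. Which kind of energy is being counted? From which zero? How far apart do the answers lie for one and the same saddle point?

The convention has to be fixed first: energies are given in electronic energy at ωB97M-V/def2-TZVP//B3LYP-D3(BJ)/def2-SVP in the gas phase, unless something else is named, and a barrier is counted from the separated molecules. On that footing the step faces a barrier of 2.9 kcal/mol in electronic energy above the separated molecules at ωB97M-V/def2-TZVP//B3LYP-D3(BJ)/def2-SVP in the gas phase.

Is that bare figure all there is to know? Vibrations come next. Zero-point energy is the vibrational energy that a molecule retains even in its lowest vibrational state. With this term included, the step faces a barrier of 4.2 kcal/mol in electronic energy with zero-point energy above the separated molecules at ωB97M-V/def2-TZVP//B3LYP-D3(BJ)/def2-SVP in the gas phase.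

The next kind of energy to test is enthalpy. Here the step shows a barrier of 3.7 kcal/mol in enthalpy above the separated molecules at ωB97M-V/def2-TZVP//B3LYP-D3(BJ)/def2-SVP in the gas phase.

What becomes of the number once free energy enters? The step now shows a barrier of 16.0 kcal/mol in free energy (harmonic, 1 atm) above the separated molecules at ωB97M-V/def2-TZVP//B3LYP-D3(BJ)/def2-SVP in the gas phase. As a shift, going from electronic energy to free energy (harmonic, 1 atm) at B3LYP-D3(BJ)/def2-SVP in the gas phase raises the barrier, counted from the separated molecules, by 13.1 kcal/mol.

How much hangs on the treatment of the low modes? The alternative treatment yields a barrier of 16.6 kcal/mol in free energy (low modes after Grimme, 1 atm) above the separated molecules at ωB97M-V/def2-TZVP//B3LYP-D3(BJ)/def2-SVP in the gas phase.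

And what of the standard state? With the changed standard state, the harmonic treatment yields a barrier of 14.1 kcal/mol in free energy (harmonic, 1 M) above the separated molecules at ωB97M-V/def2-TZVP//B3LYP-D3(BJ)/def2-SVP in the gas phase. The treatment of the low modes after Grimme then yields a barrier of 14.7 kcal/mol in free energy (low modes after Grimme, 1 M) above the separated molecules at ωB97M-V/def2-TZVP//B3LYP-D3(BJ)/def2-SVP in the gas phase.

Where does the step lead? The step shows a reaction energy in electronic energy between the minima at the two ends of the path at B3LYP-D3(BJ)/def2-SVP in the gas phase that comes to -30.0 kcal/mol. The calculation arrives at a reaction energy in electronic energy between the minima at the two ends of the path at ωB97M-V/def2-TZVP//B3LYP-D3(BJ)/def2-SVP in the gas phase that comes to -37.1 kcal/mol.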